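You have one starting structure and two ways out of it, and the two ways part over which hydrogen moves. Here is path 2, drawn with its labels: `CC(C)C[C:1]1([N+:5](=[O:11])[O-:10])CCC[CH2:9]1>>CC(C)C[C:1]1=[CH:9]CCC1.[N:5](=[O:11])[OH:10]`. And here is path 1: `CC(C)[CH2:3][C:1]1([N+:5](=[O:11])[O-:10])CCCC1>>CC(C)[CH:3]=[C:1]1CCCC1.[N:5](=[O:11])[OH:10]`.

What do you see in the reactant? A five-membered ring. One ring carbon, C1, carries both a nitro group and an isobutyl chain. In both drawings C1-N5 breaks, a hydrogen ends up on O10 of the nitro group, and the small product is `[O:11]=[N:5][OH:10]`. C1, N5 and O10 are thus the same atoms on either path.

Where do the paths part? At the source of the hydrogen. On path 2 the hydrogen H9 sits on C9, a ring neighbour of C1: H9-C9 breaks, H9-O10 forms, and C9-C1 rises to a double bond inside the ring, giving `CC(C)C[C:1]1=[CH:9]CCC1`. On path 1 the hydrogen H3 sits on C3, the chain carbon joined to C1: H3-C3 breaks, H3-O10 forms, and C3-C1 rises to a double bond outside the ring, giving `CC(C)C=C1CCCC1`.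

That leaves you with three open questions. How far have the bonds to the moving hydrogen come at each transition state? What barrier does each path have? And where do the two transition states differ?

Start with the terms: the bond orders are of Wiberg's kind, in the IAO basis and the charges are IAO charges, at B3LYP-D3(BJ)/def2-SVP. Now walk path 2 up to its saddle point and look at the two bonds to the moving hydrogen: H9-C9 has made 56% of its change in bond order at the transition state of path 2, and H9-O10 has made 50% of its change in bond order. Turn to the side chain, where H3-C3 has made 52% of its change in bond order at the transition state of path 1, and H3-O10 has made 46% of its change in bond order.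

How high are these two transition states? For the energies, unless something else is named, barriers are counted from the reactant at its lowest located minimum and given in electronic energy, in the gas phase, at ωB97M-V/def2-TZVP//B3LYP-D3(BJ)/def2-SVP. Both paths start from that one reactant, and from path 2 to path 1 the barrier in electronic energy above the reactant at its lowest located minimum at ωB97M-V/def2-TZVP//B3LYP-D3(BJ)/def2-SVP in the gas phase goes up by 1.9 kcal/mol, from 42.6 kcal/mol to 44.5 kcal/mol. Where does that leave the fork? Path 2 is favoured over path 1, of the paths computed.

Now look inside the transition states. What do they share? The two paths are about the same in the share of its change in bond order that C1-N5 has made, the charge on C1, the charge on N5 and the charge on O10, all at the transition state. Your attention can therefore go to each path's own bonds.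

How does the breaking C1-N5 stand against the bonds to the moving hydrogen? At the transition state of path 2, H9-O10 is less advanced than C1-N5, and at the transition state of path 2, H9-C9 is less advanced than C1-N5. Over on the side chain, at the transition state of path 1, H3-O10 is less advanced than C1-N5, and C1-N5 is further along than H3-C3 at the transition state of path 1.

What about the moving hydrogen itself and the carbon that holds it in the reactant? Path 2 shows a charge of 0.28 e on H9 at the transition state of path 2 beside a charge of -0.29 e on C9. Path 1 shows a charge of 0.27 e on H3 at the transition state of path 1 beside a charge of -0.28 e on C3.

Next, leave the saddle points and compare the two ends of each reaction, with the products apart from one another. The reaction energy in electronic energy between the separate, relaxed molecules of the two sides at ωB97M-V/def2-TZVP//B3LYP-D3(BJ)/def2-SVP in the gas phase on path 1, 21.9 kcal/mol, is higher than that on path 2, 20.0 kcal/mol.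

And the barriers at the level of the geometries? The barrier in electronic energy above the reactant at its lowest located minimum at B3LYP-D3(BJ)/def2-SVP in the gas phase on path 2, 40.1 kcal/mol, is lower than that on path 1, 41.3 kcal/mol.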